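A: In `CC(=O)C1CC[C:5](=[O+:8][O-:2])CC1>>CC(=O)[C@H]1CC[C@@:5]2(CC1)[O:8][O:2]2` the bond to make is C5-O2, and C5-O8 drops to a single bond. No bond is drawn as breaking, and O8 and O2 stay joined.

B: So a new ring holds C5, O8 and O2?

A: Yes.

A: The step drawn here, read from left to right, is a closure of a carbonyl oxide to a dioxirane.

B: What stands around the reacting atoms?

A: On the left, the six-membered ring carries an acetyl group. C5 is the ring carbon opposite that group, with a ring methylene on each side. O8 bears the formal positive charge and O2 the formal negative charge, while C5 carries no formal charge. The carbonyl of the acetyl group is drawn alike on both sides.

B: Then the open questions sit at the three atoms of the new ring. How close has O2 come to C5 at the saddle point? How much double-bond character does C5-O8 still have there? Does the charge on C5 change as O2 closes in?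

A: Start with the distance. The optimised structure shows a C5-O2 distance of 2.02 Å at the transition state, and the closed ring has a C5-O2 distance of 1.40 Å at the product end of the path.

B: And the bonding at that point?

A: A word on terms: the charges are IAO charges and the bond orders are of Wiberg's kind, in the IAO basis, at B3LYP-D3(BJ)/def2-SVP. The saddle point has a bond order of 0.35 for C5-O2 at the transition state and a bond order of 1.35 for C5-O8. In terms of progress, C5-O2 has covered 6% of the way to its product bond order.

B: Where does that place the saddle point on the path?

A: This is an early transition state. Along the path the bonds change in one stage.

B: Now the charges. What happens on the carbon, and what happens on the oxygen closing in on it?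

A: The carbon appears as C5 with a charge of 0.29 e at the reactant end of the path and C5 with a charge of 0.43 e at the transition state. Its partner appears as O2 with a charge of -0.46 e at the reactant end of the path and O2 with a charge of -0.45 e at the transition state.

B: How high is the climb?

A: For the energies, unless something else is named, barriers are counted from the minimum at the reactant end of the path and given in free energy (harmonic, 1 atm), in the gas phase, at PBE0-D3(BJ)/def2-TZVP//B3LYP-D3(BJ)/def2-SVP. The climb comes out as a barrier of 21.9 kcal/mol in free energy (harmonic, 1 atm) above the minimum at the reactant end of the path at PBE0-D3(BJ)/def2-TZVP//B3LYP-D3(BJ)/def2-SVP in the gas phase.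

B: Where does the step end?

A: The path closes with a reaction energy that comes to -21.7 kcal/mol in free energy (harmonic, 1 atm) between the minima at the two ends of the path at PBE0-D3(BJ)/def2-TZVP//B3LYP-D3(BJ)/def2-SVP in the gas phase.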